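How high is the one barrier in this step, and how long is the new bond at its top?

Notes for later, starting from the drawing: `COC(OC)[C-:5]([N+:3]#[C:2]C)[C:7](C)=[O:8]>>COC(OC)[c:5]1[n:3][c:2](C)[o:8][c:7]1C`. The step drawn here, read from left to right, is a ring closure of a C-acyl nitrile ylide to an oxazole.

Left side first. C5 carries the formal negative charge and N3 the formal positive one. N3 is triple-bonded to C2, and C2 bears a methyl group. C5 is bonded to three atoms: N3, a carbon with two methoxy groups on it, and C7. C7 is the carbonyl carbon of an acetyl group, with O8 as its oxygen and a methyl group as its other substituent.

Right side: C5, N3, C2, O8 and C7 make up a five-membered ring. The carbon with the two methoxy groups stays on C5 as a substituent, and the methyl groups stay on C2 and C7.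

One bond is drawn as new: C2-O8 forms. Along with it, as drawn, C2-N3 goes from triple to double, C7-O8 drops to a single bond and C5-C7 rises to a double bond. The drawing has no bond that breaks outright.

Things to pin down. How close are O8 and C2 at the saddle point? How much of the new bond exists there, and where do the neighbouring bonds stand? Does the charge change at either end of the new bond? Then: how high, and where does the step end?

Distance now. At the saddle point the optimised structure has a C2-O8 distance of 2.44 Å at the transition state, and the finished ring has a C2-O8 distance of 1.36 Å at the product end of the path.

Next, the bonding. Bond orders are Wiberg bond orders in the IAO basis and charges are IAO charges, at B3LYP-D3(BJ)/def2-SVP. The saddle point shows C2-O8 with a bond order of 0.18 at the transition state. C2-O8 has covered 12% of the way to its product bond order.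

And the bonds around it? The same structure shows C5-C7 with a bond order of 1.19, C2-N3 with a bond order of 2.21 and C7-O8 with a bond order of 1.63.

What about the charges at the two ends of the new bond? On the carbon end, the calculation has 0.08 e on C2 at the reactant end of the path and 0.17 e on C2 at the transition state. The oxygen end has -0.46 e on O8 at the reactant end of the path and -0.48 e on O8 at the transition state.

Where does the saddle point lie between the two ends of the path? The transition state is early.

Now the height. The level is PBE0-D3(BJ)/def2-TZVP//B3LYP-D3(BJ)/def2-SVP in the gas phase and the energies are given in free energy (low modes after Grimme, 1 atm), unless something else is named; a barrier is counted from the reactant at its lowest located minimum. The calculation gives a barrier in free energy (low modes after Grimme, 1 atm) above the reactant at its lowest located minimum at PBE0-D3(BJ)/def2-TZVP//B3LYP-D3(BJ)/def2-SVP in the gas phase that comes to 2.3 kcal/mol.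

And where does the step end? The two sides are separated by a reaction energy in free energy (low modes after Grimme, 1 atm) between the separate, relaxed molecules of the two sides at PBE0-D3(BJ)/def2-TZVP//B3LYP-D3(BJ)/def2-SVP in the gas phase that comes to -42.9 kcal/mol.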